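A: The problem is this reaction: `C[C:2](=[C:4](O)O)[CH2:5][O:3]O>>C[C:2]([C:4](O)(O)[O:3]O)=[CH2:5]`. How high is the barrier, and which of the two changing carbon-oxygen bonds is further along at the transition state? Barriers are counted from the reactant as the data set optimised it on its own; unless something else is named they are given in electronic energy, in the gas phase, at B3LYP-D3/TZVP. The saddle point and the energies, at B3LYP-D3/TZVP, come from the RGD1 data set, which assigned the saddle point to this reaction with a trained classifier and reports no path followed from it at a DFT level; ours, on the data set's geometries, are the bond orders and charges, at B3LYP-D3(BJ)/def2-SVP.

B: Read the structures for me before any number comes in.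

A: In the reactant, C2 carries a methyl group, a double bond to C4 and a single bond to the methylene carbon C5. C4 bears two hydroxyl groups. C5 holds O3, the inner oxygen of a hydroperoxy group. In the product, O3 sits on C4 beside the two hydroxyl groups, and C5 is a terminal methylene carbon doubly bonded to C2.

B: So which bonds change?

A: C4-O3 forms and C5-O3 breaks. Between the two drawings C4-C2 drops to a single bond, and C5-C2 rises to a double bond. The oxygen-oxygen bond and the hydroxyl groups are drawn the same on both sides.

B: What kind of transition state does that give?

A: O3 exchanges one end of the three-carbon unit for the other, so the reacting atoms C5, C2, C4 and O3 make a ring of four atoms. The open questions are how O3 is held between the two carbons, and what that costs.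

B: Take the distances, then.

A: At the saddle point the calculation finds that C5-O3 at the transition state, 2.17 Å, is shorter than C4-O3, 2.33 Å.

B: Lengths alone do not tell how far each bond has changed. What do you mean by bond order?

A: Here by bond order is meant the Wiberg bond order in the IAO basis, by charge the IAO charge, at B3LYP-D3(BJ)/def2-SVP on the data set's geometries. The calculation gives a bond order of 0.23 for C4-O3 at the transition state and a bond order of 0.36 for C5-O3. On how far each has come: C4-O3 stands at 25% of its change in bond order, and C5-O3 stands at 62% of its change in bond order.

B: Which one is further along, stated plainly?

A: At the transition state, C5-O3 is further along than C4-O3.

B: And the carbon skeleton under O3?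

A: The calculation gives a bond order of 1.27 for C4-C2 at the transition state and a bond order of 1.49 for C5-C2.

B: Where does the saddle point stand between the two sides?

A: On average, the two forming and breaking bonds have made 44% of their change in bond order on average, and the transition state is central.

B: Now the cost. How high is the climb?

A: The calculation gives a barrier in electronic energy at B3LYP-D3/TZVP in the gas phase (above the reactant as the data set optimised it on its own) that comes to 44.7 kcal/mol.

B: And how do the two sides compare in energy?

A: The calculation gives a -0.1 kcal/mol reaction energy in electronic energy at B3LYP-D3/TZVP in the gas phase (between the molecules of the two sides, each as the data set optimised it on its own).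

B: What about the way back?

A: For the back reaction the calculation gives a reverse barrier in electronic energy at B3LYP-D3/TZVP in the gas phase (above the product as the data set optimised it on its own) that comes to 44.8 kcal/mol.

Answer: a barrier of 44.7 kcal/mol in electronic energy at B3LYP-D3/TZVP in the gas phase (above the reactant as the data set optimised it on its own); C5-O3 further along than C4-O3 at the transition state.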